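`C[N:3](C)[C@@:2]1(COc2ccccc2)[N:5]=[N:6]1`

Two groups sit on the reacting carbon C2 in `C[N:3](C)[C@@:2]1(COc2ccccc2)[N:5]=[N:6]1>>C[N:3](C)[C:2]COc1ccccc1.[N:5]#[N:6]`: a dimethylamino group, attached through its nitrogen N3, and a phenoxymethyl group, attached through its methylene carbon. As drawn, from left to right, this step is a loss of dinitrogen from a diazirine to a carbene.

The reactant carries a three-membered ring of one carbon and two nitrogens, with a double bond between the two nitrogens. The ring carbon is C2 and the ring nitrogens are N5 and N6. As drawn, C2 has four single bonds: to N5, to N6, to N3 and to the methylene carbon. It bears no hydrogen. N5 and N6 are bonded to C2 and to each other, and neither carries any other group. N3 bears two methyl groups besides its bond to C2. The methylene carbon bears two hydrogens and an oxygen, and that oxygen is bonded to a phenyl ring. Neither side of the reaction carries a formal charge as drawn.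

Two bonds break in this step, C2-N5 and C2-N6, and with them the ring is gone. N5 and N6 leave as a separate molecule of dinitrogen, joined to each other by a triple bond where the ring had a double bond. The methyl groups, the methylene carbon, the oxygen and the phenyl ring keep the same connections on both sides of the arrow. What is new in the organic product is C2: it is now a carbene carbon with two neighbours, N3 and the methylene carbon.

On geometries from B3LYP-D3(BJ)/def2-SVP throughout: electronic energies in the gas phase, with barriers from the reactant at its lowest located minimum. +3.3 kcal/mol: by so much this step's barrier moves from B3LYP-D3(BJ)/def2-SVP, 16.3 kcal/mol, to ωB97M-V/def2-TZVP, 19.6 kcal/mol. Its class, 53 steps computed alike, has a median of +1.5 kcal/mol for that change, with eight of ten from -0.2 kcal/mol to +2.6 kcal/mol: this step lies over the upper end of that span. In eight of ten or more of these steps the class's median, added to the barrier at B3LYP-D3(BJ)/def2-SVP, gave the barrier at ωB97M-V/def2-TZVP to within 1.7 kcal/mol: on a next step of the class computed alike allow for that much. On this step itself 16.3 kcal/mol with the median added gives 17.8 kcal/mol, 1.8 kcal/mol from the 19.6 kcal/mol at ωB97M-V/def2-TZVP: outside that allowance; without the median added the miss is 3.3 kcal/mol; this step is itself among the 53 steps counted.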